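Which bonds change in `CCC(=O)[C@H:2]1[C:9](=O)[O:6][C:7]1=C(C)C>>CCC(=O)[CH:2]=[C:7]=C(C)C.O=[C:9]=[O:6]`, and what stands on each side of the step?

The step drawn here, read from left to right, is a loss of carbon dioxide from a 4-alkylidene beta-lactone to an allene.

Two bonds break, C2-C9 and O6-C7, and no new link joins atoms that were apart on the reactant side. The reactant `CCC(=O)[C@H:2]1[C:9](=O)[O:6][C:7]1=C(C)C` is one molecule, and its lactone ring has four atoms. The two breaking bonds stand opposite each other in that ring, and their loss divides it into two units of two atoms, C2 with C7 and C9 with O6. On the reactant side C9 is the carbonyl carbon of the lactone, and O6 is the ring oxygen that ties it to C7. C9-O6 rises to a double bond in the carbon dioxide `O=[C:9]=[O:6]`, whose second oxygen is the carbonyl oxygen of C9. C2-C7 rises to a double bond in the allene `CCC(=O)[CH:2]=[C:7]=C(C)C`, the second molecule of the product side. C7 bears an exocyclic double bond to a carbon with two methyl groups, and in the allene C7 is the middle carbon of the two adjacent double bonds. C2 carries a hydrogen and a propanoyl group and is the stereocentre of the reactant; in the allene it is a doubly bonded carbon and the stereocentre is gone.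

The class is one in which one molecule becomes two; a reaction energy here is the product side's energy less the reactant side's, taken between the separate, relaxed molecules of the two sides; the geometries, the harmonic frequencies and the energies all come from one level, B3LYP-D3(BJ)/def2-SVP in the gas phase. The correction of this step is -2.6 kcal/mol: its reaction energy is -2.3 kcal/mol in electronic energy and -4.9 kcal/mol with zero-point energy. The correction is a change in zero-point energy, the energy that every vibration keeps even at absolute zero: one molecule ends as two, so some vibrations have turned into free motion, and the product side holds less zero-point energy. Taking every class together, over 8,144 computed steps in which one molecule becomes two, none larger than 24 non-hydrogen atoms, -3.8 kcal/mol is the median correction, and from -5.0 kcal/mol to -2.4 kcal/mol lie four in five; for any such step of a class not counted here: take 3.8 kcal/mol off its electronic reaction energy; margin 1.4 kcal/mol. Among 60 counted steps of this class the median correction is -3.1 kcal/mol; -3.3 kcal/mol to -2.9 kcal/mol holds four in five; this step's own correction lies over that range. Knowing the class sharpens the estimate: take 3.1 kcal/mol off the electronic reaction energy of a further step to reach the one with zero-point energy, margin 0.2 kcal/mol, as far as that range reaches from the median; the margins told here describe the correction's spread, not the reaction energy's accuracy. The coarser rule, worked on this step, gives -6.1 kcal/mol where the calculation has -4.9 kcal/mol: 1.2 kcal/mol apart, inside the coarser rule's margin of 1.4 kcal/mol. By the class's median, -2.3 kcal/mol less 3.1 kcal/mol, the estimate for this step is -5.4 kcal/mol: a gap of 0.5 kcal/mol to the computed -4.9 kcal/mol, outside the class's margin of 0.2 kcal/mol; of the two the class's rule lands nearer.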